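We begin at the board with a ring of six reacting atoms, and we take it from the reaction as drawn: `FC(F)(F)/[CH:4]=[CH:1]/[CH:3]=[CH2:5].CCC(=O)[C:6](C)=[CH2:9]>>CCC(=O)[C@@:6]1(C)[CH2:5][CH:3]=[CH:1][C@@H:4](C(F)(F)F)[CH2:9]1`. Walking round that ring we meet C4, C1, C3 and C5 from one molecule, then C6 and C9 from the other. C4 carries the trifluoromethyl group, and C6 carries a methyl group and the propanoyl group. Two new bonds form, C5-C6 and C4-C9. C5-C3, C1-C4 and C6-C9 each drop to a single bond, and C3-C1 rises to a double bond. The product, `CCC(=O)[C@@:6]1(C)[CH2:5][CH:3]=[CH:1][C@@H:4](C(F)(F)F)[CH2:9]1`, holds a six-membered carbon ring with its one double bond between C3 and C1. As drawn, from left to right, this step is a Diels-Alder reaction. The transition state in front of us is endo, with the propanoyl carbonyl group s-cis to the reacting double bond beside it.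

Now the questions. How high does this one saddle point stand above the two molecules? When one of us says "the barrier", which number is meant? And where does the step lead?

Here the level is ωB97M-V/def2-TZVP//B3LYP-D3(BJ)/def2-SVP in the gas phase, energies are told in electronic energy and a barrier is measured from the separated molecules, save where something else is named. For our saddle point the calculation gives a barrier that comes to 18.7 kcal/mol in electronic energy above the separated molecules at ωB97M-V/def2-TZVP//B3LYP-D3(BJ)/def2-SVP in the gas phase.

Let us walk through the kinds of energy on this same saddle point. With the zero-point term included we reach a barrier that comes to 20.4 kcal/mol in electronic energy with zero-point energy above the separated molecules at ωB97M-V/def2-TZVP//B3LYP-D3(BJ)/def2-SVP in the gas phase. Going from electronic energy to electronic energy with zero-point energy at B3LYP-D3(BJ)/def2-SVP in the gas phase raises the barrier, counted from the separated molecules, by 1.7 kcal/mol. Enthalpy comes next, as a barrier that comes to 19.5 kcal/mol in enthalpy above the separated molecules at ωB97M-V/def2-TZVP//B3LYP-D3(BJ)/def2-SVP in the gas phase. Going from electronic energy to enthalpy at B3LYP-D3(BJ)/def2-SVP in the gas phase moves the barrier, counted from the separated molecules, by 0.8 kcal/mol: the two values count as about the same.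

The free energy of activation is the free energy of the saddle point minus that of the separated molecules, each taken in a stated standard state at a stated temperature.

The harmonic treatment brings us to a barrier that comes to 34.3 kcal/mol in free energy (harmonic, 1 atm) above the separated molecules at ωB97M-V/def2-TZVP//B3LYP-D3(BJ)/def2-SVP in the gas phase. Going from electronic energy to free energy (harmonic, 1 atm) at B3LYP-D3(BJ)/def2-SVP in the gas phase raises the barrier, counted from the separated molecules, by 15.6 kcal/mol. We then change the treatment of the low modes and write down a barrier that comes to 35.0 kcal/mol in free energy (low modes after Grimme, 1 atm) above the separated molecules at ωB97M-V/def2-TZVP//B3LYP-D3(BJ)/def2-SVP in the gas phase. Going from electronic energy to free energy (low modes after Grimme, 1 atm) at B3LYP-D3(BJ)/def2-SVP in the gas phase raises the barrier, counted from the separated molecules, by 16.3 kcal/mol. The standard state is the remaining switch. On the harmonic route we arrive at a barrier that comes to 32.4 kcal/mol in free energy (harmonic, 1 M) above the separated molecules at ωB97M-V/def2-TZVP//B3LYP-D3(BJ)/def2-SVP in the gas phase. Going from electronic energy to free energy (harmonic, 1 M) at B3LYP-D3(BJ)/def2-SVP in the gas phase raises the barrier, counted from the separated molecules, by 13.7 kcal/mol. On the low-mode route we arrive at a barrier that comes to 33.1 kcal/mol in free energy (low modes after Grimme, 1 M) above the separated molecules at ωB97M-V/def2-TZVP//B3LYP-D3(BJ)/def2-SVP in the gas phase. Going from electronic energy to free energy (low modes after Grimme, 1 M) at B3LYP-D3(BJ)/def2-SVP in the gas phase raises the barrier, counted from the separated molecules, by 14.4 kcal/mol.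

Now we hold the structures still and change the method. Level after level on the same structures (the saddle point and the minima on both sides, from B3LYP-D3(BJ)/def2-SVP), the barrier in electronic energy above the separated molecules in the gas phase reads 11.1 kcal/mol at B3LYP-D3(BJ)/def2-SVP, 11.2 kcal/mol at B3LYP-D3(BJ)/6-31G(d), 16.0 kcal/mol at M06-2X/6-311+G(d,p), 9.4 kcal/mol at PBE0-D3(BJ)/def2-SVP and 18.7 kcal/mol at ωB97M-V/def2-TZVP. We can also set each method against the one that produced the geometry. Going from B3LYP-D3(BJ)/def2-SVP to B3LYP-D3(BJ)/6-31G(d)//B3LYP-D3(BJ)/def2-SVP, in electronic energy in the gas phase, moves the barrier, counted from the separated molecules, by 0.1 kcal/mol: the two values count as about the same. Going from B3LYP-D3(BJ)/def2-SVP to M06-2X/6-311+G(d,p)//B3LYP-D3(BJ)/def2-SVP, in electronic energy in the gas phase, raises the barrier, counted from the separated molecules, by 4.9 kcal/mol. Going from B3LYP-D3(BJ)/def2-SVP to PBE0-D3(BJ)/def2-SVP//B3LYP-D3(BJ)/def2-SVP, in electronic energy in the gas phase, lowers the barrier, counted from the separated molecules, by 1.7 kcal/mol.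

So where does the step lead? The step has a reaction energy of -38.3 kcal/mol in electronic energy between the minima at the two ends of the path at ωB97M-V/def2-TZVP//B3LYP-D3(BJ)/def2-SVP in the gas phase. The path also shows a reaction energy of -34.4 kcal/mol in electronic energy between the minima at the two ends of the path at B3LYP-D3(BJ)/def2-SVP in the gas phase.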